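`COc1ccc([C:8]#[N+:2][N-:7]/[CH:4]=[N:1]/C)cc1`

I start with what stays the same. Both reactions share one open chain: a methyl group on N1, N1 double-bonded to C4, C4 bonded to N7, N7 bonded to N2, and N2 triple-bonded to C8. I write out the first reaction: `COc1ccc([C:8]#[N+:2][N-:7]/[CH:4]=[N:1]/C)cc1>>COc1ccc(-[c:8]2[n:1](C)[cH:4][n:7][n:2]2)cc1`. The chain bites its own end, and C8-N1 forms. The product holds a five-membered ring. As drawn, C4-N1 drops to a single bond, N2-C8 drops to a double bond and N7-C4 rises to a double bond. The second reaction runs from `C/N=C/[N-][N+]#Cc1ccco1` to `Cn1cnnc1-c1ccco1`.

Now the one thing that differs. The group on C8 is 4-methoxyphenyl in one member and 2-furyl in the other. C8 gains a bond in this step. The change sits directly on a reacting atom, then, and not further off.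

Two questions come from that. What does the swap do to the barrier? What does it do at the transition state?

I settle the barrier question now. The level is ωB97M-V/def2-TZVP//B3LYP-D3(BJ)/def2-SVP in the gas phase and the energies are given in electronic energy, unless something else is named; a barrier is counted from the minimum at the reactant end of the path. I go straight to the comparison: from the 4-methoxyphenyl member to the 2-furyl member the barrier in electronic energy above the minimum at the reactant end of the path at ωB97M-V/def2-TZVP//B3LYP-D3(BJ)/def2-SVP in the gas phase goes down by 1.2 kcal/mol, from 5.0 kcal/mol to 3.8 kcal/mol.

Next I look inside each transition state. The bond orders are of Wiberg's kind, in the IAO basis and the charges are IAO charges, at B3LYP-D3(BJ)/def2-SVP. The bond to ask about is C8-N1, the one drawn as forming, and it starts at the carbon that carries the swapped group. How far has it come in each member? The share of its change in bond order that C8-N1 has made at the transition state of the 4-methoxyphenyl member, 12%, and that at the transition state of the 2-furyl member, 10%, are about the same. I place the two saddle points on the path: the transition state is early in both members.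

Now the charge on the carbon that bears the group. The charge on C8 at the transition state of the 4-methoxyphenyl member, 0.16 e, is more positive than that at the transition state of the 2-furyl member, 0.09 e. I turn to the nitrogen at the other end of that bond. The calculation places -0.34 e on N1 at the transition state of the 4-methoxyphenyl member, and beside it stands -0.32 e on N1 at the transition state of the 2-furyl member.

Where does each step end? The reaction energy in electronic energy between the minima at the two ends of the path at ωB97M-V/def2-TZVP//B3LYP-D3(BJ)/def2-SVP in the gas phase for the 4-methoxyphenyl member, -60.0 kcal/mol, is higher than that for the 2-furyl member, -63.5 kcal/mol.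

One more pair of barriers remains for me to set side by side. The calculation also gives a barrier for the 4-methoxyphenyl member of 6.2 kcal/mol in electronic energy above the minimum at the reactant end of the path at B3LYP-D3(BJ)/def2-SVP in the gas phase. Next to it stands a barrier for the 2-furyl member of 5.4 kcal/mol in electronic energy above the minimum at the reactant end of the path at B3LYP-D3(BJ)/def2-SVP in the gas phase.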